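I begin with what sits on the reacting atoms. One molecule is `C/[CH:7]=[CH:2]/[CH:4]=[CH2:5]`. C7 carries a methyl group, C5 is a methylene end, and C2 and C4 stand between them. The other molecule is `CC/[CH:8]=[N:6]/C`. C8 carries an ethyl group and N6 carries a methyl group.

I write the whole step down: `C/[CH:7]=[CH:2]/[CH:4]=[CH2:5].CC/[CH:8]=[N:6]/C>>CC[C@@H:8]1[CH2:5][CH:4]=[CH:2][C@H:7](C)[N:6]1C`.

As drawn, from left to right, this step is a hetero-Diels-Alder reaction of a diene with a heterodienophile.

Now I read the bonds off the drawing. C5-C8 forms. C7-N6 forms. C8-N6 drops to a single bond. C5-C4 and C2-C7 each drop to a single bond. C4-C2 rises to a double bond. The product holds a ring of six atoms: N6, C7, C2, C4, C5 and C8.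

Next, the saddle point. I take it, and the minima on both sides, as optimised at B3LYP-D3(BJ)/def2-SVP in the gas phase. The reacting atoms form a ring of six atoms there, and the shape is endo, with ethyl as the reference group.

Three questions are open. How high is the barrier? What is the reaction energy? How far do these numbers differ from level to level on these structures?

Energies are given in electronic energy at B3LYP-D3(BJ)/def2-SVP in the gas phase and a barrier is counted from the separated molecules, unless something else is named.

I start at the geometry's own level. The calculation finds a barrier that comes to 20.5 kcal/mol above the separated molecules, in electronic energy at B3LYP-D3(BJ)/def2-SVP in the gas phase. Across the step it has a reaction energy that comes to -28.6 kcal/mol between the separate, relaxed molecules of the two sides, in electronic energy at B3LYP-D3(BJ)/def2-SVP in the gas phase.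

Now I hold the structures and run single points, one name at a time. I swap the basis set first. What comes out for the barrier? I get a barrier that comes to 20.3 kcal/mol above the separated molecules, in electronic energy at B3LYP-D3(BJ)/6-31G(d)//B3LYP-D3(BJ)/def2-SVP in the gas phase. For the two sides I get a reaction energy that comes to -27.6 kcal/mol between the separate, relaxed molecules of the two sides, in electronic energy at B3LYP-D3(BJ)/6-31G(d)//B3LYP-D3(BJ)/def2-SVP in the gas phase. In electronic energy in the gas phase, the change from B3LYP-D3(BJ)/def2-SVP to B3LYP-D3(BJ)/6-31G(d)//B3LYP-D3(BJ)/def2-SVP moves the barrier, counted from the separated molecules, by 0.2 kcal/mol: the two values count as about the same.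

I stay on that basis set for the next single point. What is the barrier now? This single point yields a barrier that comes to 31.6 kcal/mol above the separated molecules, in electronic energy at B3LYP/6-31G(d)//B3LYP-D3(BJ)/def2-SVP in the gas phase. The two sides stand at a reaction energy that comes to -17.0 kcal/mol between the separate, relaxed molecules of the two sides, in electronic energy at B3LYP/6-31G(d)//B3LYP-D3(BJ)/def2-SVP in the gas phase. In electronic energy in the gas phase, the change from B3LYP-D3(BJ)/def2-SVP to B3LYP/6-31G(d)//B3LYP-D3(BJ)/def2-SVP raises the barrier, counted from the separated molecules, by 11.1 kcal/mol.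

A new name comes next. Here I read a barrier that comes to 23.6 kcal/mol above the separated molecules, in electronic energy at M06-2X/6-311+G(d,p)//B3LYP-D3(BJ)/def2-SVP in the gas phase. Beside it stands a reaction energy that comes to -31.2 kcal/mol between the separate, relaxed molecules of the two sides, in electronic energy at M06-2X/6-311+G(d,p)//B3LYP-D3(BJ)/def2-SVP in the gas phase. In electronic energy in the gas phase, the change from B3LYP-D3(BJ)/def2-SVP to M06-2X/6-311+G(d,p)//B3LYP-D3(BJ)/def2-SVP raises the barrier, counted from the separated molecules, by 3.1 kcal/mol.

Two names remain. The next single point delivers a barrier that comes to 23.8 kcal/mol above the separated molecules, in electronic energy at ωB97X-D/def2-SVP//B3LYP-D3(BJ)/def2-SVP in the gas phase. With it comes a reaction energy that comes to -36.6 kcal/mol between the separate, relaxed molecules of the two sides, in electronic energy at ωB97X-D/def2-SVP//B3LYP-D3(BJ)/def2-SVP in the gas phase. In electronic energy in the gas phase, the change from B3LYP-D3(BJ)/def2-SVP to ωB97X-D/def2-SVP//B3LYP-D3(BJ)/def2-SVP raises the barrier, counted from the separated molecules, by 3.3 kcal/mol.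

One name is left. The calculation has a barrier that comes to 26.1 kcal/mol above the separated molecules, in electronic energy at ωB97M-V/def2-TZVP//B3LYP-D3(BJ)/def2-SVP in the gas phase. For the two sides I note a reaction energy that comes to -30.1 kcal/mol between the separate, relaxed molecules of the two sides, in electronic energy at ωB97M-V/def2-TZVP//B3LYP-D3(BJ)/def2-SVP in the gas phase. In electronic energy in the gas phase, the change from B3LYP-D3(BJ)/def2-SVP to ωB97M-V/def2-TZVP//B3LYP-D3(BJ)/def2-SVP raises the barrier, counted from the separated molecules, by 5.6 kcal/mol.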